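`CC[CH:8]=[N+:6]=[N-:4].FC(F)(F)[C:9]#[CH:7]>>CC[C@H:8]1[N:6]=[N:4][CH:7]=[C:9]1C(F)(F)F`

`c1ccc([CH:8]=[N+:6]=[N-:4])cc1.FC(F)(F)[C:9]#[CH:7]>>FC(F)(F)[C:9]1=[CH:7][N:4]=[N:6][C@@H:8]1c1ccccc1`

Read from left to right, both reactions drawn here are of one class: each is a 1,3-dipolar cycloaddition of a diazo compound to an alkyne.

The same alkyne enters both reactions: a terminal alkyne in which a triple bond joins C9 to C7, with a trifluoromethyl group on C9 and a hydrogen on C7. The same three-atom chain enters as well: in each diazo compound, C8 carries one hydrogen and is doubly bonded to N6, which bears a formal positive charge, and N6 is doubly bonded to the terminal atom N4, which bears a formal negative charge. In the ethyl member the diazo compound is diazopropane; in the phenyl member it is phenyldiazomethane. The two members differ in one group, the one on C8: an ethyl group in the ethyl member, a phenyl ring in the phenyl member. That group sits directly on a reacting atom, C8, which gains a new bond. Two bonds form in each reaction, C8-C9 and N4-C7, and no bond is drawn as breaking outright. C8-N6 drops to a single bond, and C9-C7 drops to a double bond. Each product is a ring of five atoms, in the order C8, N6, N4, C7, C9, with double bonds between N6 and N4 and between C7 and C9. In that ring, C8 is a saturated carbon bearing a hydrogen and the ethyl or phenyl group, C9 retains the trifluoromethyl group, and C7 retains its hydrogen.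

The energies at both levels rest on the geometries optimised at B3LYP-D3(BJ)/def2-SVP; the two barriers have the same kind of zero: the separated molecules; the barriers are given in electronic energy, in the gas phase; which barrier is the lower is said only for gaps over 1.0 kcal/mol. At B3LYP/def2-SVP one finds a barrier of 9.9 kcal/mol for the ethyl member and of 13.9 kcal/mol for the phenyl member; between the two lies a gap of 4.0 kcal/mol, the ethyl member being the lower. The ethyl member's barrier stands at 2.6 kcal/mol and the phenyl member's at 6.4 kcal/mol at B3LYP-D3(BJ)/def2-SVP, a gap of 3.8 kcal/mol with the ethyl member as the lower. With the change of level the ethyl member's barrier moves by -7.3 kcal/mol and the phenyl member's by -7.5 kcal/mol; the gap, the phenyl member's barrier less the ethyl member's, goes from +4.0 kcal/mol to +3.8 kcal/mol: a move of 0.2 kcal/mol. For the 327 pairs counted in this class, which 313 reactions make up, barriers move by 6.9 kcal/mol in the median, gaps by 0.7 kcal/mol, each taken without its sign; in eight of ten pairs the gap moves by 1.8 kcal/mol at most; of the 238 pairs whose gap is called at B3LYP/def2-SVP, the order at B3LYP-D3(BJ)/def2-SVP is the same in 184, the reverse in 11 and too close to call in 43; the count takes in this pair too. If a further pair of this class is in question, what the gap is at B3LYP/def2-SVP serves as the estimate at B3LYP-D3(BJ)/def2-SVP, and eight of ten stay within 1.8 kcal/mol of that; a single barrier is another matter: its median move, 6.9 kcal/mol, is at least twice the gap's, 0.7 kcal/mol; the 1.8 kcal/mol comes from the spread of the gaps' moves and says nothing of the error of either level. This pair's gap moves by 0.2 kcal/mol, within the allowance of 1.8 kcal/mol; and the order stands: the lower barrier is the ethyl member's at B3LYP/def2-SVP and at B3LYP-D3(BJ)/def2-SVP.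

How often such an estimate holds was counted on some computed cases of the class; for further cases it may hold less often.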